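Read as drawn, `C[C@@]1(O)C[N:5]2C[C@@H:6]12>>C[C@@]1(O)C[NH+:5]2C[C-:6]12` places a bridgehead nitrogen, N5, directly beside a bridgehead carbon, C6, which carries H6. A hydrogen-nitrogen bond forms and a carbon-hydrogen bond breaks: this step and the other members of its class, steps that start from one molecule, taken from two public data sets and computed anew, share this pattern of bonds. The sorting looks at the changing bonds and at which of them share an atom, at nothing beyond in the molecule; the members hold up to 9 non-hydrogen atoms.

The reactant `C[C@@]1(O)C[N:5]2C[C@H:6]21` is a neutral bicyclic amine with seven non-hydrogen atoms, five of them in the ring system. A three-membered ring and a four-membered ring share one bond. N5 and C6 are the two atoms of that shared bond. The aziridine ring consists of N5, C6 and a methylene carbon. The azetidine ring consists of N5, C6, a second methylene carbon and a quaternary carbon. This quaternary carbon is bonded directly to C6 and bears a methyl group and a hydroxyl group. N5 bears three ring carbons and no hydrogen. C6 bears N5, the aziridine methylene carbon, the quaternary carbon and H6. The hydroxyl oxygen and the methyl carbon therefore stand one atom away from C6, on the neighbouring carbon. In this step, C6-H6 breaks and N5-H6 forms, with H6 passing between two atoms that are directly bonded to each other. In the product `C[C@@]1(O)C[NH+:5]2C[C-:6]21`, N5 bears the former H6 and a formal positive charge, while C6 has lost its hydrogen and bears a formal negative charge.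

The two barriers are taken from the minimum at the reactant end of the path; one level serves throughout, B3LYP-D3(BJ)/def2-SVP, for geometries and harmonic frequencies too; free energies are for an ideal gas at 1 atm, 298.15 K; in this class one molecule passes through the saddle point. A free energy of activation holds more than the electronic barrier: the changes in zero-point energy and thermal enthalpy, and the entropy change times minus the temperature. This step has an electronic barrier of 57.7 kcal/mol; in free energy it stands at 54.4 kcal/mol: a correction of -3.3 kcal/mol. A lone molecule gives up neither its translation nor much of its rotation on the way up, so the entropy term stays small: -0.3 kcal/mol. Over 197 counted steps of the class: a median correction of -3.7 kcal/mol, -4.4 kcal/mol to -3.0 kcal/mol for four in five; this step's correction lies inside that range. An estimate for a further step of the class: its electronic barrier with 3.7 kcal/mol taken off, give or take 0.7 kcal/mol; at least four counted steps in five bear that out. Applied here the rule yields 54.0 kcal/mol, the calculation 54.4 kcal/mol; that leaves 0.4 kcal/mol, which is inside the margin.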